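Which bonds change in `CC(C)[C:2]1=[CH:7][CH2:8][C:6](=O)[O:1][C@H:3]1C>>CC(C)/[C:2]([CH:7]=[CH2:8])=[CH:3]/C.O=[C:6]=[O:1]`? C8-C6 and C3-O1 break, and no bond forms between atoms that were unbonded. C8-C7 rises to a double bond, C2-C3 rises to a double bond, O1-C6 rises to a double bond, and C7-C2 drops to a single bond. As drawn, from left to right, this step is a retro-hetero-Diels-Alder loss of carbon dioxide from a 3,6-dihydro-2-pyranone to a diene.

Reading the drawing: the ring has six atoms, running C2, C7, C8, C6, O1, C3. C2 carries the isopropyl group, C3 the methyl group, and C6 the carbonyl oxygen. C6 and O1 leave with that oxygen as carbon dioxide. C8, C7, C2 and C3 remain as the four-carbon backbone of the diene, which keeps both substituents. C3 is a stereocentre as drawn; in the diene it is a doubly bonded carbon.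

The saddle point and the minima on both sides were optimised at B3LYP-D3(BJ)/def2-SVP in the gas phase, with frequencies at that level too. The other two levels here, B3LYP/6-31G(d) and B3LYP-D3(BJ)/6-31G(d), are single points on those structures. What is open: how high is the barrier at the level of the optimisation? What is the reaction energy there? And how far do those numbers differ at each single-point level?

The level is B3LYP-D3(BJ)/def2-SVP in the gas phase and the energies are given in electronic energy, unless something else is named; a barrier is counted from the reactant at its lowest located minimum. For the loss of carbon dioxide, the calculation gives a barrier in electronic energy above the reactant at its lowest located minimum at B3LYP-D3(BJ)/def2-SVP in the gas phase that comes to 43.7 kcal/mol. The overall step comes out with a 6.0 kcal/mol reaction energy in electronic energy between the separate, relaxed molecules of the two sides at B3LYP-D3(BJ)/def2-SVP in the gas phase.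

Now the basis set. The next single point differs from the level of the optimisation in its basis set alone. This single point returns a barrier in electronic energy above the reactant at its lowest located minimum at B3LYP-D3(BJ)/6-31G(d)//B3LYP-D3(BJ)/def2-SVP in the gas phase that comes to 42.8 kcal/mol. For the whole step it has a 7.3 kcal/mol reaction energy in electronic energy between the separate, relaxed molecules of the two sides at B3LYP-D3(BJ)/6-31G(d)//B3LYP-D3(BJ)/def2-SVP in the gas phase. Going from B3LYP-D3(BJ)/def2-SVP to B3LYP-D3(BJ)/6-31G(d)//B3LYP-D3(BJ)/def2-SVP, in electronic energy in the gas phase, moves the barrier, counted from the reactant at its lowest located minimum, by 0.9 kcal/mol, which counts as about the same.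

Now the dispersion term. The remaining single point carries the basis set of the previous one and leaves that term out. On the same structures, the calculation reaches a barrier in electronic energy above the reactant at its lowest located minimum at B3LYP/6-31G(d)//B3LYP-D3(BJ)/def2-SVP in the gas phase that comes to 43.8 kcal/mol. For the whole step, this single point has a 2.6 kcal/mol reaction energy in electronic energy between the separate, relaxed molecules of the two sides at B3LYP/6-31G(d)//B3LYP-D3(BJ)/def2-SVP in the gas phase. Going from B3LYP-D3(BJ)/def2-SVP to B3LYP/6-31G(d)//B3LYP-D3(BJ)/def2-SVP, in electronic energy in the gas phase, moves the barrier, counted from the reactant at its lowest located minimum, by 0.1 kcal/mol, which counts as about the same.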